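Start with what the drawing tells you about the groups on and next to the reacting atoms: `C[C:4](C(N)(N)C[CH3:9])=[O:5]>>C[C:4]1([OH:5])C(N)(N)C[CH2:9]1`. The bonds that change in this step: a carbon-carbon bond forms, a hydrogen-oxygen bond forms, a carbon-hydrogen bond breaks and a carbon-oxygen double bond becomes a single bond; the members of its class, steps that start from one molecule, drawn from two public data sets and recomputed here, share this pattern. In the steps of one class the same bonds change and the same ones share an atom; the members have at most 10 non-hydrogen atoms.

What do you have on the left? An open-chain ketone, one molecule on its own. Its carbonyl carbon C4 carries the double-bonded oxygen O5 and a methyl group, and its third neighbour is a carbon bearing two amino groups. That neighbour also holds an ethyl group, whose terminal methyl carbon is C9, with H9 among its three hydrogens. Where does C9 stand relative to C4? Three bonds away: from C4 to the diamino carbon, on to the methylene carbon of the ethyl group, and on to C9.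

Which bonds change between these atoms? C9-H9 breaks and O5-H9 forms, with H9 passing from carbon to oxygen. C9-C4 forms as the new carbon-carbon bond, and C4-O5 drops to a single bond. At the saddle point the reacting atoms C9, H9, O5 and C4 form a ring of four atoms.

And what is new in the product? A ring of four carbon atoms. In it, C4 now bears a hydroxyl group, and C9 is a methylene carbon.

In this class one molecule passes through the saddle point; level, geometries and harmonic frequencies: B3LYP-D3(BJ)/def2-SVP; an ideal gas, 298.15 K, 1 atm; barriers count from the minimum at the reactant end of the path. The Gibbs free energy of activation is the electronic barrier plus the changes in zero-point energy and thermal enthalpy, plus the entropy term, which is minus the temperature times the change in entropy. -2.4 kcal/mol: that is the correction of this step, whose barrier is 88.3 kcal/mol in electronic energy and 85.9 kcal/mol in free energy. Over 96 counted steps of the class: a median correction of -2.3 kcal/mol, -3.3 kcal/mol to -1.1 kcal/mol for four in five; this step's correction lies inside that range. A margin of 1.2 kcal/mol around the electronic barrier less 2.3 kcal/mol took in at least four in five of these steps: keep it for a further step. Applied here the rule yields 86.0 kcal/mol, the calculation 85.9 kcal/mol; that leaves 0.1 kcal/mol, which is inside the margin.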